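Question: how many numbers can the barrier of one saddle point carry, and what does each of them count?

The ring of atoms in which the bonds change can be read off the reaction `CC/[CH:4]=[N+:6](/C)[O-:7].C/[CH:5]=[CH:2]\CC#N>>CC[C@@H:4]1[N:6](C)[O:7][C@H:5](C)[C@@H:2]1CC#N`. It has five members: C4, N6 and O7 from the first molecule, C2 and C5 from the second. C4 is the carbon of the carbon-nitrogen double bond and carries an ethyl group, and O7 is the negatively charged oxygen on the positively charged N6. C2 and C5 are the two alkene carbons: C5 carries a methyl group and C2 a cyanomethyl group. Two bonds form, C4-C2 and O7-C5, and they close the ring. C4-N6 drops to a single bond, and C2-C5 drops to a single bond. The transition state is exo, with methyl as the reference group.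

The step drawn here, read from left to right, is a 1,3-dipolar cycloaddition of a nitrone to an alkene.

Three things are open. How high is the climb to this saddle point? From where is it counted? How far does the number move when the level of theory changes on the same geometries?

The answer starts from a convention: the setting, unless another is named: electronic energy, ωB97M-V/def2-TZVP//B3LYP-D3(BJ)/def2-SVP, the gas phase, with a barrier measured from the separated molecules. The calculation assigns the step a barrier of 12.9 kcal/mol at ωB97M-V/def2-TZVP//B3LYP-D3(BJ)/def2-SVP in the gas phase, in electronic energy, above the separated molecules.

A second starting point is the complex of the two partners, the minimum at the reactant end of the path. The same saddle point then carries a barrier of 21.2 kcal/mol at ωB97M-V/def2-TZVP//B3LYP-D3(BJ)/def2-SVP in the gas phase, in electronic energy, above the complex of the two partners. At the level of the geometries, the two zeros can be compared directly: counted from the complex of the two partners the barrier in electronic energy at B3LYP-D3(BJ)/def2-SVP in the gas phase is 11.0 kcal/mol higher than counted from the separated molecules. The depth of the complex is no sharp number here: in a double-zeta basis close partners borrow each other's basis functions, and that lowers both the complex and the transition state by a few kcal/mol against the separated molecules.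

Now the level of theory, with the structures left untouched. With the saddle point and the minima on both sides kept as optimised at B3LYP-D3(BJ)/def2-SVP, the barrier in electronic energy above the separated molecules in the gas phase comes to 7.9 kcal/mol at B3LYP-D3(BJ)/def2-SVP, 13.3 kcal/mol at B3LYP-D3(BJ)/def2-TZVP, 7.1 kcal/mol at PBE0-D3(BJ)/def2-SVP, 11.5 kcal/mol at PBE0-D3(BJ)/def2-TZVP and 12.9 kcal/mol at ωB97M-V/def2-TZVP.

Each value can also be set against the level of the geometry itself. For the first comparison, going from B3LYP-D3(BJ)/def2-SVP to B3LYP-D3(BJ)/def2-TZVP//B3LYP-D3(BJ)/def2-SVP, in electronic energy in the gas phase, raises the barrier, counted from the separated molecules, by 5.4 kcal/mol. For the second, going from B3LYP-D3(BJ)/def2-SVP to PBE0-D3(BJ)/def2-SVP//B3LYP-D3(BJ)/def2-SVP, in electronic energy in the gas phase, moves the barrier, counted from the separated molecules, by 0.8 kcal/mol: the two values count as about the same. For the third, going from B3LYP-D3(BJ)/def2-SVP to PBE0-D3(BJ)/def2-TZVP//B3LYP-D3(BJ)/def2-SVP, in electronic energy in the gas phase, raises the barrier, counted from the separated molecules, by 3.6 kcal/mol.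

What remains is where the step leads, at the end of the path. The geometry's own level gives a reaction energy of -18.4 kcal/mol at B3LYP-D3(BJ)/def2-SVP in the gas phase, in electronic energy, between the minima at the two ends of the path. The step has a reaction energy of -25.1 kcal/mol at ωB97M-V/def2-TZVP//B3LYP-D3(BJ)/def2-SVP in the gas phase, in electronic energy, between the minima at the two ends of the path.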